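Student: How high is the barrier for moving the formyl group from one nitrogen to the next in this triazene, and how long are the two changing bonds at the saddle point?

Here is the problem as it is set. Take the step `[H]/[N:4]=[N:5]/[N:3](C)[CH:9]=O>>[H]/[N:4]=[N+:5](\[CH:9]=O)[N-:3]C`. Wanted are the barrier above the reactant and the lengths of C9-N5 and N3-C9 at the transition state, in the following convention. Bond orders (Wiberg, IAO basis) and IAO charges are ours, at B3LYP-D3(BJ)/def2-SVP on the geometries of the RGD1 data set. The saddle point and the energies are that set's own: electronic energies at B3LYP-D3/TZVP in the gas phase, each side as the set optimised it. The set assigned the saddle point to this reaction with a trained classifier, and it reports no path followed from it at a DFT level.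

Let us read the structures. In the reactant the formyl carbon C9 sits on N3, which also carries a methyl group and is bonded to N5. In the product C9 sits on N5, which is drawn with a positive formal charge, and N3 is drawn with a negative one. So C9-N5 forms and N3-C9 breaks. N3 and N5 are neighbours, so the reacting atoms close a ring of three atoms at the transition state.

What would one expect from the structures alone? The forecaster reasoned that the reactant is stabilised by the amide conjugation of N3 with C9. It reasoned that the product gives this up and separates charge. The forecaster thought that an acyl carbon should migrate with less effort than an alkyl carbon, since its carbonyl group could accept the lone pair of N5. It expected the formyl group to twist out of conjugation at a cost, and it expected the small ring to add to that cost. For the geometry, the forecaster expected acyl bridging to keep both bonds moderately short.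

Now the energies. For the climb the calculation finds a barrier above the reactant that comes to 46.7 kcal/mol. On this height, the blind forecast of 50.0 kcal/mol for the barrier came out 3.3 kcal/mol too high. The product side shows a reaction energy that comes to 21.8 kcal/mol. The way back has a reverse barrier above the product that comes to 24.9 kcal/mol.

Next the triangle itself. The optimised saddle point has 1.68 Å for C9-N5 and 1.82 Å for N3-C9 at the transition state. For the new bond: the forecast of 1.68 Å for C9-N5 came out exactly right, which counts as a hit. The forecast of 1.75 Å for N3-C9 came out 0.07 Å too short, which counts as a hit.

In short: a barrier of 46.7 kcal/mol above the reactant at B3LYP-D3/TZVP; C9-N5 at 1.68 Å and N3-C9 at 1.82 Å at the transition state.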